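`C/[N+:6]([O-:2])=[CH:4]/c1ccccc1Cl.COC[C:1]#[CH:8]`

The ring where the bonds change has five atoms, O2, N6, C4, C8 and C1, and the whole step reads `C/[N+:6]([O-:2])=[CH:4]/c1ccccc1Cl.COC[C:1]#[CH:8]>>COC[C:1]1=[CH:8][C@H:4](c2ccccc2Cl)[N:6](C)[O:2]1`. The step drawn here, read from left to right, is a 1,3-dipolar cycloaddition of a nitrone to an alkyne.

Reading the drawing, atom by atom. N6 carries a methyl group, the formal positive charge, and O2 with the formal negative charge. N6 is double-bonded to C4, and C4 carries one hydrogen and a benzene ring with a chlorine next to the point of attachment. In the other partner, C8 is the terminal alkyne carbon with its hydrogen, and C1 is the inner alkyne carbon with the methoxymethyl group. Two bonds form: C4-C8 and O2-C1. C4-N6 drops to a single bond, and the triple bond C8-C1 ends up double. In the product the formal charges are gone, and C4 is a stereocentre.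

Note to self, the open questions. How high is the climb to the saddle point? From which zero is it counted? How far does the number move with the level of theory, and how far with the medium?

The convention for these notes: unless something else is named, barriers are counted from the separated molecules and given in electronic energy, in the gas phase, at ωB97M-V/def2-TZVP//B3LYP-D3(BJ)/def2-SVP. On that footing the step has a 12.0 kcal/mol barrier at ωB97M-V/def2-TZVP//B3LYP-D3(BJ)/def2-SVP in the gas phase, in electronic energy, above the separated molecules.

Now the zero. The two partners also form a complex at the reactant end of the path, and the count can start there. The same saddle point then comes with an 18.1 kcal/mol barrier at ωB97M-V/def2-TZVP//B3LYP-D3(BJ)/def2-SVP in the gas phase, in electronic energy, above the complex of the two partners. How far apart are the two zeros? Counted from the complex of the two partners the barrier in electronic energy at B3LYP-D3(BJ)/def2-SVP in the gas phase is 8.0 kcal/mol higher than counted from the separated molecules. Keep basis-set superposition in mind: with a double-zeta basis, partners that sit close use each other's basis functions, so the complex and the saddle point both come out a few kcal/mol too low relative to the separated molecules.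

Next, keep the geometries and change the method for the energy alone. On the geometries optimised at B3LYP-D3(BJ)/def2-SVP, the saddle point's and those of the minima on both sides, the barrier in electronic energy above the separated molecules in the gas phase comes to 8.1 kcal/mol at B3LYP-D3(BJ)/def2-SVP, 16.0 kcal/mol at B3LYP/6-31G(d), 13.4 kcal/mol at ωB97X-D/6-311+G(d,p), 15.2 kcal/mol at ωB97X-D/def2-TZVP and 12.0 kcal/mol at ωB97M-V/def2-TZVP.

Taking the levels one at a time against the level of the geometries: set against B3LYP-D3(BJ)/def2-SVP, B3LYP/6-31G(d)//B3LYP-D3(BJ)/def2-SVP raises the barrier, counted from the separated molecules, by 7.9 kcal/mol; both barriers are in electronic energy in the gas phase. Next, set against B3LYP-D3(BJ)/def2-SVP, ωB97X-D/6-311+G(d,p)//B3LYP-D3(BJ)/def2-SVP raises the barrier, counted from the separated molecules, by 5.3 kcal/mol; both barriers are in electronic energy in the gas phase. And set against B3LYP-D3(BJ)/def2-SVP, ωB97X-D/def2-TZVP//B3LYP-D3(BJ)/def2-SVP raises the barrier, counted from the separated molecules, by 7.1 kcal/mol; both barriers are in electronic energy in the gas phase.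

Last, the medium, with two continuum models for each of two solvents. Going from the gas phase to a conductor-like polarizable continuum model of toluene at B3LYP-D3(BJ)/def2-SVP, in electronic energy, raises the barrier, counted from the separated molecules, by 1.9 kcal/mol, and going from the gas phase to the SMD (solvation model based on density) continuum model of toluene at B3LYP-D3(BJ)/def2-SVP, in electronic energy, raises the barrier, counted from the separated molecules, by 2.1 kcal/mol. Going from the gas phase to a conductor-like polarizable continuum model of acetonitrile at B3LYP-D3(BJ)/def2-SVP, in electronic energy, raises the barrier, counted from the separated molecules, by 3.5 kcal/mol, and going from the gas phase to the SMD (solvation model based on density) continuum model of acetonitrile at B3LYP-D3(BJ)/def2-SVP, in electronic energy, raises the barrier, counted from the separated molecules, by 3.3 kcal/mol.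

Where does the step lead? The product is `COC[C:1]1=[CH:8][C@H:4](c2ccccc2Cl)[N:6](C)[O:2]1`, a ring of five atoms as drawn, with O2 bonded to C1 and C8 bonded to C4. The calculation finds a reaction energy of -39.2 kcal/mol at B3LYP-D3(BJ)/def2-SVP in the gas phase, in electronic energy, between the minima at the two ends of the path. The step ends with a reaction energy of -44.3 kcal/mol at ωB97M-V/def2-TZVP//B3LYP-D3(BJ)/def2-SVP in the gas phase, in electronic energy, between the minima at the two ends of the path.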